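In `FC(F)[C:1]#[N+:5][CH2-:6].c1coc([C:8]#[N:3])n1>>FC(F)[C:1]1=[N:5][CH2:6][N:3]=[C:8]1c1ncco1`, two groups stand next to the reacting atoms. On the left, C1 carries the difluoromethyl group and is joined by a triple bond to N5, which bears a formal positive charge; N5 is bonded to C6, a methylene end with a formal negative charge. On the right, C8 is the carbon of the cyano group and N3 is its nitrogen. That cyano group is attached to a five-membered ring holding one oxygen and one nitrogen, through the ring carbon that lies between those two atoms. Two bonds form, C1-C8 and C6-N3. C8-N3 is a triple bond on the left and a double bond on the right, and so is C1-N5. The product as drawn thus holds a second five-membered ring. The step drawn here, read from left to right, is a 1,3-dipolar cycloaddition of a nitrile ylide to a cyano group.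

The saddle point and the minima on both sides of it were optimised at B3LYP-D3(BJ)/def2-SVP, and every other level discussed here is a single point on those geometries. How high is the barrier of this step, what reaction energy goes with it, and how far do these numbers differ from level to level? The setting, unless another is named: electronic energy, B3LYP-D3(BJ)/def2-SVP, the gas phase, with a barrier measured from the complex of the two partners. For this step the calculation finds a barrier that comes to 9.0 kcal/mol above the complex of the two partners, in electronic energy at B3LYP-D3(BJ)/def2-SVP in the gas phase. The two ends of the path are separated by a -58.9 kcal/mol reaction energy between the minima at the two ends of the path, in electronic energy at B3LYP-D3(BJ)/def2-SVP in the gas phase.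

The closest name comes first. What does a single point under that name give? It yields a barrier that comes to 8.0 kcal/mol above the complex of the two partners, in electronic energy at B3LYP/6-31G(d)//B3LYP-D3(BJ)/def2-SVP in the gas phase, and the path carries a -60.6 kcal/mol reaction energy between the minima at the two ends of the path, in electronic energy at B3LYP/6-31G(d)//B3LYP-D3(BJ)/def2-SVP in the gas phase. Going from B3LYP-D3(BJ)/def2-SVP to B3LYP/6-31G(d)//B3LYP-D3(BJ)/def2-SVP, in electronic energy in the gas phase, moves the barrier, counted from the complex of the two partners, by 1.0 kcal/mol: the two values count as about the same.

A different name and a different basis set come next. What do the two quantities become there? The computed step has a barrier that comes to 10.3 kcal/mol above the complex of the two partners, in electronic energy at M06-2X/6-311+G(d,p)//B3LYP-D3(BJ)/def2-SVP in the gas phase, and its path carries a -60.7 kcal/mol reaction energy between the minima at the two ends of the path, in electronic energy at M06-2X/6-311+G(d,p)//B3LYP-D3(BJ)/def2-SVP in the gas phase. Going from B3LYP-D3(BJ)/def2-SVP to M06-2X/6-311+G(d,p)//B3LYP-D3(BJ)/def2-SVP, in electronic energy in the gas phase, raises the barrier, counted from the complex of the two partners, by 1.3 kcal/mol.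

The remaining two levels share one basis set. What does each of them say about this saddle point? The first assigns the step a barrier that comes to 7.6 kcal/mol above the complex of the two partners, in electronic energy at PBE0-D3(BJ)/def2-TZVP//B3LYP-D3(BJ)/def2-SVP in the gas phase, together with a -67.3 kcal/mol reaction energy between the minima at the two ends of the path, in electronic energy at PBE0-D3(BJ)/def2-TZVP//B3LYP-D3(BJ)/def2-SVP in the gas phase. Going from B3LYP-D3(BJ)/def2-SVP to PBE0-D3(BJ)/def2-TZVP//B3LYP-D3(BJ)/def2-SVP, in electronic energy in the gas phase, lowers the barrier, counted from the complex of the two partners, by 1.4 kcal/mol. The second assigns it a barrier that comes to 10.3 kcal/mol above the complex of the two partners, in electronic energy at ωB97M-V/def2-TZVP//B3LYP-D3(BJ)/def2-SVP in the gas phase, together with a -63.3 kcal/mol reaction energy between the minima at the two ends of the path, in electronic energy at ωB97M-V/def2-TZVP//B3LYP-D3(BJ)/def2-SVP in the gas phase. Going from B3LYP-D3(BJ)/def2-SVP to ωB97M-V/def2-TZVP//B3LYP-D3(BJ)/def2-SVP, in electronic energy in the gas phase, raises the barrier, counted from the complex of the two partners, by 1.3 kcal/mol.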